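Looking at `C1CN(C2CCCCC2)CCN1C([C@@H]1C2(CC[N:3](C(C)C)CC2)C1)=O.C[CH2:9][Br:7]>>CC(C)[N@+:3]1([CH2:9]C)CC[C@@]2(CC1)C[C@@H]2C(=O)N1CCN(C2CCCCC2)CC1.[Br-:7]`, the forecaster reasoned that the neutral ring nitrogen N3 should attack C9 from the back and push out bromide to give an ammonium center.

In kind, the step is a halide displacement at carbon by a tertiary amine.

The substrate has a six-membered nitrogen ring that shares one carbon with a cyclopropane, and the cyclopropane carries an amide made from a cyclohexylpiperazine. The nitrogen of the six-membered ring also bears an isopropyl group. Bond N3-C9 forms and C9-Br7 breaks.

The forecaster reasoned that bromide would leave as a tightly held anion, paired with the developing cation. The forecaster pictured a late transition state, with the carbon-bromine bond stretched a good deal before the new bond was complete. The forecaster judged N3 to be fairly basic, and it thought the alkyl groups would help carry the positive charge. It reasoned that the isopropyl group and the two ring methylene groups would hem N3 in. The forecaster expected the methyl group on C9 to add to that and to push the barrier up. The forecaster argued that the free energy correction would raise the barrier further, since the transition state should be tighter than the loosely bound partners. The forecaster expected the carbon-bromine bond to stretch well past its normal length. The forecaster reasoned that N3-C9 would stay somewhat long and that it would be well developed at the transition state.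

A synthetic chemist wants the height of the step before anything else. For what comes next, counting starts at the partners' complex, with gas-phase free energy (298 K and 1 atm, Grimme's treatment of low modes), save where noted. The neural network potential OrbMol v2 supplied energies and coordinates.

The step comes out with a 28.4 kcal/mol barrier. The blind guess of 26.0 kcal/mol for the barrier came out 2.4 kcal/mol too low. The barrier is that of one initial conformer.

Now the bonds and the charge. GFN2-xTB yielded the Wiberg bond orders and the charges. Between the two partners, the substrate has given up charge at the transition state, and the bromoethane has taken up charge at the transition state. How far have the two bonds changed? The calculation reports N3-C9 with a bond order of 0.33 at the transition state and C9-Br7 with a bond order of 0.53.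

Take the breaking bond. The optimised structures have C9-Br7 of length 1.96 Å at the path's reactant end and C9-Br7 measuring 2.53 Å at the saddle. The guess of 2.55 Å for C9-Br7 came out 0.02 Å too long.

For the bond to nitrogen, the calculation sets N3-C9 measuring 1.52 Å at the path's end beside N3-C9 of length 2.07 Å at the saddle. The guess of 2.10 Å for N3-C9 was 0.03 Å too long. The potential aims to copy ωB97M-V/def2-TZVPD.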